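Start with the bonds that have to be made and broken, by their atom labels, and read them off the reaction as drawn: `O=[C:9]1[C@H:1]2[C@H](c3ccc(Br)cc3)C[C@H:3]([CH:2]=[CH:6]2)[O:5]1>>O=[C:9]=[O:5].Brc1ccc([C@@H]2C[CH:3]=[CH:2][CH:6]=[CH:1]2)cc1`. As drawn, from left to right, this step is a retro-Diels-Alder loss of carbon dioxide from the bicyclic adduct of a 2-pyrone and an alkene. Which bonds are gone on the right? You lose two, C1-C9 and C3-O5. Which bonds are new? Look for a pair of atoms that stands apart on the left and is joined on the right, and you find none. What you find are changes of order along bonds that are already there. C1-C6 rises to a double bond. C2-C3 rises to a double bond. C6-C2 drops to a single bond. O5-C9 rises to a double bond. Now, what is the molecule on the left? It is a bicyclic lactone with bridgeheads C1 and C3, each carrying one hydrogen, and three bridges of two atoms each run between them. One bridge is C9, which bears the carbonyl oxygen, and O5. The second is C6 and C2, joined by a double bond. The third is a saturated pair: a carbon with a para-bromophenyl group, bonded to C1, and a methylene carbon, bonded to C3. And what do you have on the right? Two molecules. One is carbon dioxide, `O=[C:9]=[O:5]`, which holds C9 and O5. The other is `Brc1ccc([C@H]2C=CC=CC2)cc1`, a cyclohexadiene carrying the para-bromophenyl group.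

Electronic energies in the gas phase are used throughout; each reaction energy is taken between the separate, relaxed molecules of the two sides; the two levels differ in how the energy is computed, not in the structures: the geometries are those of B3LYP-D3(BJ)/def2-SVP. This step's reaction energy is -3.6 kcal/mol at B3LYP-D3(BJ)/def2-SVP and -9.6 kcal/mol at B3LYP-D3(BJ)/def2-TZVP, a shift of -6.0 kcal/mol. In this class, with 384 steps counted, the median shift is -6.7 kcal/mol and eight of ten fall between -7.5 kcal/mol and -6.2 kcal/mol; this step is among those counted and lies over that span. For a further step of this class, the estimate of the reaction energy at B3LYP-D3(BJ)/def2-TZVP is the value at B3LYP-D3(BJ)/def2-SVP less 6.7 kcal/mol, allowing 0.8 kcal/mol, that span's farthest reach from its median; it is the shift's spread that the margin measures: how near either level comes to the true value is another matter. For this step the rule yields -3.6 kcal/mol less 6.7 kcal/mol, that is -10.3 kcal/mol; at B3LYP-D3(BJ)/def2-TZVP the calculation gives -9.6 kcal/mol, 0.7 kcal/mol away, inside the margin; a step beyond the span's end nearer the median can still lie inside the margin, which is the span's longer side.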